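`c1ccc([C:8]#[N+:9][CH2-:5])cc1.FC(F)C[C:4]#[CH:2]`

What has to be made and what has to be broken among C8-C4, C5-C2 and C4-C2 in `c1ccc([C:8]#[N+:9][CH2-:5])cc1.FC(F)C[C:4]#[CH:2]>>FC(F)C[C:4]1=[CH:2][CH2:5][N:9]=[C:8]1c1ccccc1`?

The step drawn here, read from left to right, is a 1,3-dipolar cycloaddition of a nitrile ylide to an alkyne.

Which atoms does each molecule bring? The ylide `[CH2-:5][N+:9]#[C:8]c1ccccc1` brings a chain of C8, N9 and C5. C8 carries a phenyl ring and is triply bonded to N9. N9 carries the formal positive charge and is singly bonded to C5. C5 carries two hydrogens and the formal negative charge.

The alkyne `[CH:2]#[C:4]CC(F)F` brings C2 and C4, joined by a triple bond at the end of the molecule. C2 carries one hydrogen. C4 carries a difluoroethyl group, a methylene linked to a carbon with two fluorines and one hydrogen.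

Which end meets which? The drawing joins C8 to C4, the alkyne carbon with the difluoroethyl group, and C5 to C2, the alkyne carbon with the hydrogen. Two bonds form, C8-C4 and C5-C2, and no bond breaks outright. C4-C2 drops to a double bond. The carbon-nitrogen triple bond of the ylide is drawn as a double bond in the product.

What is new in the product? The neutral molecule `FC(F)C[C:4]1=[CH:2][CH2:5][N:9]=[C:8]1c1ccccc1` has a five-membered ring, and the formal charges of the ylide are gone. The phenyl ring now stands on a ring carbon that is doubly bonded to nitrogen, and C5 is a ring methylene.

The two barriers are taken from the separated molecules; one level serves throughout, B3LYP-D3(BJ)/def2-SVP, for geometries and harmonic frequencies too; free energies are for ideal gases at 1 atm each, 298.15 K; in this class two molecules meet at the saddle point.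

The Gibbs free energy of activation is the electronic barrier plus the changes in zero-point energy and thermal enthalpy, plus the entropy term, which is minus the temperature times the change in entropy.

In electronic energy the barrier is 4.7 kcal/mol, in free energy 17.2 kcal/mol: this step's correction comes to +12.5 kcal/mol.

+12.0 kcal/mol is the entropy term by itself: where two molecules moved and turned freely, one unit does so at the saddle point, and the rest has become vibration.

167 steps counted for the class: a median correction of +12.6 kcal/mol, four in five between +11.6 kcal/mol and +13.7 kcal/mol; this step's correction lies inside that range.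

The rule to carry over: electronic barrier plus 12.6 kcal/mol gives the barrier in free energy, within 1.1 kcal/mol for at least four in five counted steps.

Applied here the rule yields 17.3 kcal/mol, the calculation 17.2 kcal/mol; that leaves 0.1 kcal/mol, which is inside the margin.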